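Here is the drawing I start from, the cyanomethyl member: `CC[N+:7](=[CH2:1])[O-:2].C[C:9]#[C:6]CC#N>>CC[N:7]1[CH2:1][C:6](CC#N)=[C:9](C)[O:2]1`. On the nitrone side, `[CH2:1]=[N+:7]([O-:2])CC`, C1 is a plain methylene end, O2 bears the formal negative charge, and N7, bonded to both, bears the formal positive charge and an ethyl group. On the alkyne side the triple bond runs from C9 to C6. C9 bears a methyl group, and C6 bears the group that changes from member to member.

The reaction is the same in all four members. C1-C6 forms and O2-C9 forms in the same step, and the reacting atoms C1, N7, O2, C9 and C6 make a ring of five atoms at the transition state. C1-N7 drops to a single bond, and C6-C9, a triple bond in the alkyne, is a double bond in the product. Each product keeps the ethyl group on N7 and carries the varied group on C6, now a ring carbon bonded to C1.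

The alkynes are what I have to compare. They are `C[C:9]#[C:6]CC#N`, `C[C:9]#[C:6]c1ncco1`, `C[C:9]#[C:6]c1ccco1` and `C[C:9]#[C:6]C(F)F`: the cyanomethyl, oxazol-2-yl, 2-furyl and difluoromethyl members, in that order. The nitrone stays as it is throughout. The varied group sits on the alkyne carbon that takes up C1, and C9, which takes up O2, keeps its methyl group in every case.

As drawn, the four fall into two pairs. In the cyanomethyl and difluoromethyl members a saturated carbon stands on C6: in the one it carries two hydrogens and a cyano group, in the other one hydrogen and two fluorines. In the oxazol-2-yl and 2-furyl members a ring of five atoms stands on C6, joined through a ring carbon bonded to the ring oxygen. Those two rings differ at one place: the other neighbour of that carbon is a nitrogen in the oxazol-2-yl group and a carbon in the 2-furyl group.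

That leaves plain questions. How high is the barrier with each group on C6, and which other quantity changes along with it?

For the energies, unless the sentence names something else, read every energy as electronic energy at ωB97M-V/def2-TZVP on geometries from B3LYP-D3(BJ)/def2-SVP in the gas phase and every barrier as measured from the complex of the two partners. The calculation lines the four members up in rising order of the barrier in electronic energy above the complex of the two partners at ωB97M-V/def2-TZVP//B3LYP-D3(BJ)/def2-SVP in the gas phase: the difluoromethyl member, 16.4 kcal/mol, and the oxazol-2-yl member, 16.7 kcal/mol, about the same; the 2-furyl member, 18.0 kcal/mol; the cyanomethyl member, 20.3 kcal/mol. Across the four members there is a range of 3.9 kcal/mol between the lowest and the highest value of the barrier in electronic energy above the complex of the two partners at ωB97M-V/def2-TZVP//B3LYP-D3(BJ)/def2-SVP in the gas phase in the series. Beside it stands a range of 3.3 kcal/mol between the lowest and the highest value of the barrier in electronic energy above the complex of the two partners at B3LYP-D3(BJ)/def2-SVP in the gas phase in the series.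

Now the top of the climb itself. For the bonds, by bond order is meant the Wiberg bond order in the IAO basis, at B3LYP-D3(BJ)/def2-SVP. How far has the reaction come when it crosses that top? The transition state is early in all four members. The two new bonds can be put into one figure per member. On average the two forming bonds stand at 32% of their change in bond order at the transition state of the cyanomethyl member, and on average the two forming bonds stand at 30% of their change in bond order at the transition state of the oxazol-2-yl member. For the other two, on average the two forming bonds stand at 31% of their change in bond order at the transition state of the 2-furyl member, and on average the two forming bonds stand at 31% of their change in bond order at the transition state of the difluoromethyl member.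

What do the distances look like at that point? The optimised structures have C1-C6 at 2.16 Å and O2-C9 at 2.13 Å at the transition state of the cyanomethyl member and C1-C6 at 2.18 Å and O2-C9 at 2.12 Å at the transition state of the oxazol-2-yl member. The other two have C1-C6 at 2.21 Å and O2-C9 at 2.10 Å at the transition state of the 2-furyl member and C1-C6 at 2.19 Å and O2-C9 at 2.12 Å at the transition state of the difluoromethyl member.

How do the two new bonds stand against each other? C1-C6 and O2-C9 are about equally far along at the transition state of the oxazol-2-yl member, and C1-C6 and O2-C9 are about equally far along at the transition state of the 2-furyl member. At the transition state of the difluoromethyl member, C1-C6 and O2-C9 are about equally far along.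

How evenly do the bonds change across the four? The calculation has a synchronicity of 0.89 at the transition state of the cyanomethyl member and a synchronicity of 0.92 at the transition state of the oxazol-2-yl member. The other two show a synchronicity of 0.94 at the transition state of the 2-furyl member and a synchronicity of 0.92 at the transition state of the difluoromethyl member.

Last comes the energy of the whole step, from one end of the path to the other. Computed, the four stand in rising order of the reaction energy in electronic energy between the minima at the two ends of the path at ωB97M-V/def2-TZVP//B3LYP-D3(BJ)/def2-SVP in the gas phase: the oxazol-2-yl member, -47.8 kcal/mol, and the difluoromethyl member, -47.2 kcal/mol, about the same; the 2-furyl member, -44.8 kcal/mol, and the cyanomethyl member, -44.2 kcal/mol, about the same.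

Does the reaction energy go along with the barrier here?

Among the four members, in every pair that differs in both, the lower barrier in electronic energy above the complex of the two partners at ωB97M-V/def2-TZVP//B3LYP-D3(BJ)/def2-SVP in the gas phase goes with the lower reaction energy between the minima at the two ends of the path; in one further pair the barrier differs though the reaction energy does not.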